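`CO[C:9]1=[C:3](c2ncco2)[CH2:4][S:7](=O)(=O)[CH2:8]1>>CO[C:9]([C:3](c1ncco1)=[CH2:4])=[CH2:8].O=[S:7]=O`

`CO[C:9]1=[C:3](F)[CH2:4][S:7](=O)(=O)[CH2:8]1>>CO[C:9]([C:3](F)=[CH2:4])=[CH2:8].O=[S:7]=O`

As drawn, from left to right, either reaction is a cheletropic loss of sulfur dioxide from a 3-sulfolene to a diene.

The one change between the two structures is the group on C3: the oxazol-2-yl member has an oxazol-2-yl ring there, the fluoro member a single fluorine atom. Each starting molecule is a five-membered ring holding one sulfur and four carbons. Going round it, S7 carries two oxygens and is flanked by the methylene carbons C4 and C8; C3 and C9 complete the ring and share its double bond, and C9 bears a methoxy group in both members. The reacting atoms are the same in the two members. C4-S7 and C8-S7 break, and S7 leaves the ring with its two oxygens. No new bond joins atoms that were apart. In the carbon chain that remains, C4-C3 rises to a double bond, C9-C8 rises to a double bond, and C3-C9 drops to a single bond. The changed group stands on an atom that keeps all its neighbours but swaps one double bond for another, directly next to C4, one of the two carbons that part from sulfur, and two bonds from S7. The products are sulfur dioxide and an open-chain diene, with the changed group on C3 and the methoxy group on C9.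

Which barrier is the lower is said only for gaps over 1.0 kcal/mol; one set of geometries, from B3LYP-D3(BJ)/def2-SVP, serves both kinds of energy, and the harmonic frequencies come from there too; the numbers compared are barriers at B3LYP-D3(BJ)/def2-SVP in the gas phase; for either member a barrier is the height above the reactant at its lowest located minimum; 298.15 K and 1 atm, ideal gas, are the conditions of the free energies.

In electronic energy the barrier is 20.6 kcal/mol for the oxazol-2-yl member and 19.5 kcal/mol for the fluoro member; the gap is 1.1 kcal/mol, and the lower barrier is the fluoro member's.

For the oxazol-2-yl member the barrier in free energy is 17.6 kcal/mol, for the fluoro member it is 17.2 kcal/mol; at 0.4 kcal/mol apart the two are too close to call.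

The barriers move by -3.0 kcal/mol for the oxazol-2-yl member and by -2.3 kcal/mol for the fluoro member between electronic energy and free energy; with its sign, as the fluoro member's barrier less the oxazol-2-yl member's, the gap reads -1.1 kcal/mol and then -0.4 kcal/mol: a move of 0.7 kcal/mol.

Across 397 counted pairs of 293 reactions in this class, a single barrier moves by a median of 2.5 kcal/mol, the gap of a pair by a median of 0.4 kcal/mol, signs left aside; eight of ten gaps keep within 1.2 kcal/mol; where the gap is called in electronic energy, in 225 pairs, the order holds in free energy in 179, turns in none and is too close to call in 46; this pair is among those counted.

Where a further pair of the class comes in, the gap in free energy is usually found within 1.2 kcal/mol of the gap in electronic energy; against a gap's 0.4 kcal/mol, a barrier's own median move is 2.5 kcal/mol: twice as much or more; what is counted is how the change of the kind of energy carries through a pair, not the error of the harmonic treatment.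

This pair's own move of the gap, 0.7 kcal/mol, lies within the 1.2 kcal/mol of eight in ten; the fluoro member has the lower barrier in electronic energy; in free energy the two are too close to call.

How often such an estimate holds was counted on some computed cases of the class; for further cases it may hold less often.

B3LYP-D3(BJ)/def2-SVP puts the electronic barriers too low: on the same geometries ωB97M-V/def2-TZVP gives 33.5 kcal/mol for the oxazol-2-yl member and 32.4 kcal/mol for the fluoro member.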